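On the reactant side stand two molecules: a plain alkene of two carbons, and an imine whose carbon carries a methyl group and a hydroperoxy group. The whole change as drawn is `C=[CH2:1].[H]/N=[C:5](\C)[O:6]O>>[H]/N=[C:5](\C)[CH:1]=C.O[OH:6]`. C5-C1 forms and O6-H1 forms, while C1-H1 breaks and C5-O6 breaks, which leaves a vinyl imine and hydrogen peroxide. Partner A is `C=[CH2:1]`, which bears C1 and H1, and partner B is `[H]/N=[C:5](\C)[O:6]O`, which bears C5 and O6. In the calculation each end of the path is one complex in which the molecules lie side by side.

Atom by atom, the IAO charge, at B3LYP-D3(BJ)/def2-SVP, in e at the reactant end of the path, then at the transition state, then at the product end: C1 -0.27, -0.31, -0.14; H1 0.14, 0.30, 0.35; O6 -0.16, -0.25, -0.38; C5 0.37, 0.33, 0.20.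

H1 is one of the vinyl hydrogens of partner A, bonded to C1 at the start and to the peroxide oxygen O6 at the finish; among the named atoms H1 has become more positive by 0.16 e on the way to the transition state, more than any other. Signs left aside, there is more charge on the named atoms at the transition state than at the reactant end of the path or at the product end.

Bond by bond, the Wiberg order (IAO basis, at B3LYP-D3(BJ)/def2-SVP) at the reactant end of the path, the transition state, the product end: C5-C1 0.00, 0.53, 1.07; O6-H1 0.00, 0.37, 0.87; C1-H1 0.95, 0.41, 0.00; C5-O6 1.08, 0.60, 0.00.

The four reacting atoms C1, H1, O6 and C5 close a ring of four at the transition state. The synchronicity at the transition state is 0.94: it is counted over the bonds that form or break (C5-C1, O6-H1, C1-H1 and C5-O6), and 1 would mean that all of them have gone through the same share of their change in bond order. Both molecules have to be bent out of their resting shapes to make that ring, the imine carbon C5 letting go of its hydroperoxy group and the alkene carbon C1 letting go of its hydrogen: to reach its shape at the transition state partner B needs 41.2 kcal/mol of electronic energy and partner A 26.6 kcal/mol at B3LYP-D3(BJ)/def2-SVP in the gas phase: the larger part of the distortion is partner B's. Between the two bent molecules, with C5 facing C1 and O6 facing H1, the computed structure has an electronic interaction energy of 7.7 kcal/mol between the two distorted partners at the transition state at B3LYP-D3(BJ)/def2-SVP in the gas phase.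

Added up over the changing bonds that end at one atom, the Wiberg orders at the reactant end of the path, at the transition state and at the product end come to: H1 (O6-H1 and C1-H1): 0.95, 0.78, 0.87, at the transition state neither lowest nor highest by as much as 0.10.

For this exchange of a vinyl group against the hydroperoxy group at C5 the calculation arrives at a barrier of 82.5 kcal/mol in electronic energy above the separated molecules at ωB97M-V/def2-TZVP//B3LYP-D3(BJ)/def2-SVP in the gas phase.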